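`CC(C)[C:8](C(C)C)=[CH:9][CH2:2][N:6]=[N+:1]=[N-:3]`

Two isopropyl groups sit on C8 in the reaction as drawn, `CC(C)[C:8](C(C)C)=[CH:9][CH2:2][N:6]=[N+:1]=[N-:3]>>CC(C)[C:8](C(C)C)([CH:9]=[CH2:2])[N:3]=[N+:1]=[N-:6]`. As drawn, from left to right, this step is a [3,3]-sigmatropic shift of an allylic azide (Winstein rearrangement). On the left stands `CC(C)[C:8](=[CH:9][CH2:2][N:6]=[N+:1]=[N-:3])C(C)C`, in which C8 carries a double bond to C9, a carbon that bears one hydrogen. C9 is joined to C2, a methylene carbon, and C2 holds the azide group through N6. Along that chain N6 is the attached nitrogen, N1 the central one with the formal positive charge, and N3 the terminal one with the formal negative charge. On the right stands `[CH2:2]=[CH:9][C:8]([N:3]=[N+:1]=[N-:6])(C(C)C)C(C)C`, again an azide, with its chain attached at C8. That carbon holds four groups in the product: the pair of isopropyl groups, the vinyl group made up of C9 and C2, and the azide group. N3 is the attached nitrogen on this side, and the formal negative charge lies on the terminal N6. N3-C8 is the new bond, and N6-C2 breaks. C2-C9 rises to a double bond, which leaves C2 as a methylene end of the vinyl group. C9-C8 drops to a single bond. By reaction energy is meant the difference between the reactant and the product, each at its lowest located minimum; only the level of the energy changes: the geometries are those of B3LYP-D3(BJ)/def2-SVP; all energies are electronic energies in the gas phase. This step's reaction energy is -0.2 kcal/mol at M06-2X/def2-TZVP and 0.0 kcal/mol at ωB97M-V/def2-TZVP: a shift of +0.2 kcal/mol. In this class, with 108 steps counted, the median shift is -0.7 kcal/mol, with eight of ten between -1.0 kcal/mol and -0.1 kcal/mol; among those counted, this step lies over that span. Given a further step of the class, the class's rule gives its reaction energy at ωB97M-V/def2-TZVP as the one at M06-2X/def2-TZVP less 0.7 kcal/mol, with a margin of 0.6 kcal/mol, as far as that span reaches from the median; that margin is on the change of level alone. For this step the rule yields -0.2 kcal/mol less 0.7 kcal/mol, that is -0.9 kcal/mol, where ωB97M-V/def2-TZVP gives 0.0 kcal/mol; the difference, 0.9 kcal/mol, is outside the margin.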